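Take the starting diene, `CO[C@@H:9]([CH:3]=[CH2:8])[CH2:4][C:1](c1ccccc1)=[CH2:6]`, and you can read off what sits on the reacting atoms. C9 carries the methoxy group and is joined to C3 and to C4. C3 and C8 are the two carbons of a vinyl group, with C8 as its methylene end. C4 is a methylene that links C9 to C1. C1 carries the phenyl group and a double bond to the methylene end C6. The boat Z-alkene and chair E-alkene paths are drawn from this diene with the opposite configuration at C9, `C=C[C@H](CC(=C)c1ccccc1)OC`, but the drawings are just mirror images, and either enantiomer can take any of the paths.

What has to happen? C8-C6 forms and C9-C4 breaks. C3-C9 rises to a double bond and C4-C1 rises to a double bond, while C8-C3 drops to a single bond and C1-C6 drops to a single bond. The reacting atoms form a ring of six atoms at the transition state.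

Where, then, is the fork? All four paths change these same bonds, and you tell them apart by name: the boat E-alkene path, the chair Z-alkene path, the boat Z-alkene path and the chair E-alkene path. The E-alkene paths end in `C=C(CC/C=C/OC)c1ccccc1` and the Z-alkene paths in `C=C(CC/C=C\OC)c1ccccc1`.

What would you expect from the structures alone? The forecaster reasoned that a chair would keep the two allyl fragments staggered. It thought that a boat would suffer eclipsing and a repulsion between the central carbons. Both chair paths should then lie below both boat paths. The forecaster argued that the E-alkene paths would place the methoxy group pseudo-equatorial and away from the ring hydrogens and the opposite allyl fragment. Within each shape the E-alkene path should then lie below the Z-alkene path. The forecaster expected that the chair E-alkene path would come lowest, the chair Z-alkene path next, then the boat E-alkene path, with the boat Z-alkene path highest.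

The level is ωB97M-V/def2-TZVP//B3LYP-D3(BJ)/def2-SVP in the gas phase and the energies are given in electronic energy, unless something else is named; a barrier is counted from the reactant at its lowest located minimum. The blind forecast that the barriers would rise in the order the chair E-alkene path, the chair Z-alkene path, the boat E-alkene path and the boat Z-alkene path holds as far as the calculation tells them apart: in rising order of the barrier in electronic energy above the reactant at its lowest located minimum at ωB97M-V/def2-TZVP//B3LYP-D3(BJ)/def2-SVP in the gas phase: the chair Z-alkene path, 36.8 kcal/mol, and the chair E-alkene path, 37.6 kcal/mol, about the same; the boat E-alkene path, 43.4 kcal/mol; the boat Z-alkene path, 45.2 kcal/mol.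

Look at the two chairs side by side. In the calculation, the barrier in electronic energy above the reactant at its lowest located minimum at ωB97M-V/def2-TZVP//B3LYP-D3(BJ)/def2-SVP in the gas phase of the chair Z-alkene path and that of the chair E-alkene path lie 0.8 kcal/mol apart, which counts as about the same. The chair Z-alkene path and the chair E-alkene path lie too close to name a winner.

Now put the chair Z-alkene path beside each boat. The barrier in electronic energy above the reactant at its lowest located minimum at ωB97M-V/def2-TZVP//B3LYP-D3(BJ)/def2-SVP in the gas phase of the chair Z-alkene path lies 6.6 kcal/mol below that of the boat E-alkene path. For the other boat, the barrier in electronic energy above the reactant at its lowest located minimum at ωB97M-V/def2-TZVP//B3LYP-D3(BJ)/def2-SVP in the gas phase of the chair Z-alkene path lies 8.4 kcal/mol below that of the boat Z-alkene path.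

How do the two ends of each path compare? In rising order of the reaction energy in electronic energy between the separate, relaxed molecules of the two sides at ωB97M-V/def2-TZVP//B3LYP-D3(BJ)/def2-SVP in the gas phase: the boat E-alkene path, -3.1 kcal/mol, and the chair E-alkene path, -3.1 kcal/mol, about the same; the boat Z-alkene path, -2.0 kcal/mol, and the chair Z-alkene path, -2.0 kcal/mol, about the same.

Now turn to the transition states themselves. By bond order is meant the Wiberg bond order in the IAO basis, at B3LYP-D3(BJ)/def2-SVP. Where do they sit on the way from reactant to product? The transition state is central in all four paths.

Take the boats: the two forming and breaking bonds have made 47% of their change in bond order on average at the transition state of the boat E-alkene path, and the two forming and breaking bonds have made 48% of their change in bond order on average at the transition state of the boat Z-alkene path. Then the chairs: the two forming and breaking bonds have made 47% of their change in bond order on average at the transition state of the chair Z-alkene path, and the two forming and breaking bonds have made 46% of their change in bond order on average at the transition state of the chair E-alkene path.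

You can now split those averages by bond. How far has the forming bond come? In rising order of the share of its change in bond order that C8-C6 has made at the transition state: the boat E-alkene path, 36%, and the boat Z-alkene path, 36%, about the same; the chair Z-alkene path, 43%, and the chair E-alkene path, 45%, about the same. And the breaking bond? In rising order of the share of its change in bond order that C9-C4 has made at the transition state: the chair E-alkene path, 47%, and the chair Z-alkene path, 51%, about the same; the boat E-alkene path, 59%, and the boat Z-alkene path, 60%, about the same.

Hold the two bonds against each other in the boats: C9-C4 is further along than C8-C6 at the transition state of the boat E-alkene path, and C9-C4 is further along than C8-C6 at the transition state of the boat Z-alkene path. How evenly do the two bonds move in each of the four? In rising order of the synchronicity at the transition state: the boat E-alkene path, 0.75, and the boat Z-alkene path, 0.75, about the same; the chair Z-alkene path, 0.92; the chair E-alkene path, 0.98.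

Does the progress of C8-C6 go along with the barrier here?

Among the four paths, in every pair that differs in both, the lower barrier in electronic energy above the reactant at its lowest located minimum at ωB97M-V/def2-TZVP//B3LYP-D3(BJ)/def2-SVP in the gas phase goes with the larger share of its change in bond order that C8-C6 has made at the transition state; in one further pair the barrier differs though that share does not.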